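Start with the groups on the reacting atoms, and keep this reaction in front of you: `CO[CH:8]=[C:4]=O.CC(C)[CH:9]=[C:6]=O>>CO[C@@H:8]1[C:4](=O)[C@H:9](C(C)C)[C:6]1=O`. As drawn, from left to right, this step is a [2+2] cycloaddition of two ketenes to a cyclobutane-1,3-dione. What sits at C8? A methoxy group, joined through its oxygen, and one hydrogen. C8 belongs to methoxyketene, `CO[CH:8]=[C:4]=O`, and its double bond runs to C4, which also carries a double bond to the carbonyl oxygen. Now the partner, isopropylketene, `CC(C)[CH:9]=[C:6]=O`. What sits at C9? An isopropyl group, attached through its central carbon, and one hydrogen. C9 has a double bond to C6, and C6 in turn carries a carbonyl oxygen. So you have two molecules of the same build, each with one substituted carbon and one carbonyl carbon.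

Which bonds change? Look at how the labels pair up. C8-C6 forms, a new bond from the methoxy-bearing carbon of one molecule to the carbonyl carbon of the other. C4-C9 forms, a new bond from the carbonyl carbon of methoxyketene to the isopropyl-bearing carbon of its partner. And the double bonds between those carbons? C8-C4 drops to a single bond, and C9-C6 drops to a single bond. No atom leaves and no bond breaks: every atom of both molecules ends up in the product, `CO[C@H:8]1[C:6](=O)[C@@H:9](C(C)C)[C:4]1=O`. What is new there? A four-membered ring of carbon atoms, in which the carbonyl carbons C4 and C6 stand opposite each other, and C8 and C9, each now bonded to two ring carbons, one hydrogen and its group, are stereocentres.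

Geometries from B3LYP-D3(BJ)/def2-SVP; on them electronic energies in the gas phase, barriers from the separated molecules. Between B3LYP/def2-SVP and B3LYP-D3(BJ)/def2-SVP this step's barrier moves by -5.7 kcal/mol: from 15.0 kcal/mol to 9.3 kcal/mol. In its class, 99 steps computed alike, the same change comes to -6.1 kcal/mol in the median and to between -8.0 kcal/mol and -4.8 kcal/mol in eight of ten: this step lies inside that span. A next step of this class computed alike: its barrier at B3LYP/def2-SVP plus the class's median, give or take 1.9 kcal/mol, is what to expect at B3LYP-D3(BJ)/def2-SVP: it held in eight of ten or more of these steps. Held against this step: the sum, 8.9 kcal/mol, lies 0.4 kcal/mol from the barrier at B3LYP-D3(BJ)/def2-SVP, 9.3 kcal/mol: inside the allowance.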